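A: How high is the barrier of this step, and how far does the number differ from one level of theory to another?

B: Let us begin with the groups on the reacting atoms, as drawn: `CC[C:1](C)=[N+:7]=[N-:8].C/[CH:6]=[CH:9]\OC(F)(F)F>>CC[C@@:1]1(C)[N:7]=[N:8][C@H:9](OC(F)(F)F)[C@@H:6]1C`. C1 carries a methyl group and an ethyl group, and it is joined by a double bond to N7, which is joined to the terminal N8. N7 has a formal positive charge and N8 a formal negative one. On the other partner, C6 carries a methyl group and C9 carries the oxygen of the trifluoromethoxy group. In the product, C1-C6 is a new bond and N8-C9 is a new bond. C1-N7 drops to a single bond, and C6-C9 drops to a single bond. The step drawn here, read from left to right, is a 1,3-dipolar cycloaddition of a diazo compound to an alkene.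

The saddle point and the minima on both sides were optimised at B3LYP-D3(BJ)/def2-SVP, and every other level is a single point on those geometries. At the saddle point the reacting atoms form a ring of five atoms. What does each single point do to the barrier? How high is the barrier at each level? And what reaction energy belongs to each?

Energies are given in electronic energy at B3LYP-D3(BJ)/def2-SVP in the gas phase and a barrier is counted from the separated molecules, unless something else is named.

Take the shifts level by level, beginning with the two single points that share one functional and differ in basis set. From B3LYP-D3(BJ)/def2-SVP to B3LYP/6-31G(d)//B3LYP-D3(BJ)/def2-SVP the barrier, counted from the separated molecules, rises by 7.9 kcal/mol (this shift includes the effect of dropping the dispersion correction); both barriers are in electronic energy in the gas phase. With the second basis set, from B3LYP-D3(BJ)/def2-SVP to B3LYP/def2-SVP//B3LYP-D3(BJ)/def2-SVP the barrier, counted from the separated molecules, rises by 9.1 kcal/mol; both barriers are in electronic energy in the gas phase. A different functional stands on the first of those basis sets, and there from B3LYP-D3(BJ)/def2-SVP to M06-2X/6-31G(d)//B3LYP-D3(BJ)/def2-SVP the barrier, counted from the separated molecules, rises by 1.2 kcal/mol; both barriers are in electronic energy in the gas phase. Then, from B3LYP-D3(BJ)/def2-SVP to ωB97M-V/def2-TZVP//B3LYP-D3(BJ)/def2-SVP the barrier, counted from the separated molecules, rises by 3.1 kcal/mol; both barriers are in electronic energy in the gas phase. The last single point stands on the second basis set again, and from B3LYP-D3(BJ)/def2-SVP to ωB97X-D/def2-SVP//B3LYP-D3(BJ)/def2-SVP the barrier, counted from the separated molecules, rises by 2.6 kcal/mol; both barriers are in electronic energy in the gas phase.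

Now for the barriers themselves, in the same order, with the level of the optimisation at the head. On the geometries optimised at B3LYP-D3(BJ)/def2-SVP, the saddle point's and those of the minima on both sides, the barrier in electronic energy above the separated molecules in the gas phase comes to 11.9 kcal/mol at B3LYP-D3(BJ)/def2-SVP, 19.8 kcal/mol at B3LYP/6-31G(d), 21.0 kcal/mol at B3LYP/def2-SVP, 13.1 kcal/mol at M06-2X/6-31G(d), 15.0 kcal/mol at ωB97M-V/def2-TZVP and 14.5 kcal/mol at ωB97X-D/def2-SVP.

That leaves the reaction energies. The level of the optimisation comes first, with a reaction energy of -33.9 kcal/mol at B3LYP-D3(BJ)/def2-SVP in the gas phase, in electronic energy, between the separate, relaxed molecules of the two sides. The two single points with the shared functional come to a reaction energy of -27.9 kcal/mol at B3LYP/6-31G(d)//B3LYP-D3(BJ)/def2-SVP in the gas phase, in electronic energy, between the separate, relaxed molecules of the two sides and a reaction energy of -24.6 kcal/mol at B3LYP/def2-SVP//B3LYP-D3(BJ)/def2-SVP in the gas phase, in electronic energy, between the separate, relaxed molecules of the two sides. Next comes a reaction energy of -43.8 kcal/mol at M06-2X/6-31G(d)//B3LYP-D3(BJ)/def2-SVP in the gas phase, in electronic energy, between the separate, relaxed molecules of the two sides. The last two single points bring a reaction energy of -41.3 kcal/mol at ωB97M-V/def2-TZVP//B3LYP-D3(BJ)/def2-SVP in the gas phase, in electronic energy, between the separate, relaxed molecules of the two sides and a reaction energy of -41.7 kcal/mol at ωB97X-D/def2-SVP//B3LYP-D3(BJ)/def2-SVP in the gas phase, in electronic energy, between the separate, relaxed molecules of the two sides.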